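The forecaster could see the two drawn structures, the list of bonds that change, and the method to be used; it could see no energy, no distance and no bond order. The reactant `OC[c:6]1o[n:4][c:3](O)[cH:7]1` is a five-membered ring holding one oxygen, N4, C3, C7 and C6, with a hydroxyl group on C3 and a hydroxymethyl group on C6. The product `OC[C:6]12O[N:4]1[C:3](O)=[CH:7]2` keeps every bond of that ring and adds a further one. C6-N4 forms across the ring, so the five-membered ring is divided into a three-membered ring of C6, N4 and the ring oxygen and a four-membered ring of C6, C7, C3 and N4, the two sharing the new edge. In the drawn product the only double bond left in the ring system lies between C3 and C7.

From these structures the forecaster reasoned that the delocalisation of the starting ring would be given up entirely. It reasoned further that two small fused rings would be costly to build. The forecaster judged that neither the hydroxymethyl group nor the hydroxyl group would offer relief. The step was therefore expected to run steeply upward in energy, and the forecaster inferred that the transition state should be late. On the same reasoning the distance between C6 and N4 at the transition state should lie closer to its value in the product than to its value in the reactant. The barrier was expected to exceed what is usual for pericyclic steps.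

The geometry comes first among the computed results. The optimised saddle point shows C6-N4 measuring 1.85 Å at the transition state, and the reacting atoms C6 and N4 there form a ring of three atoms with the bridging oxygen. On that distance, the forecast of 1.75 Å for C6-N4 came out 0.10 Å too short, which counts as a hit. For reference, the path ends with C6-N4 measuring 1.45 Å at the product end of the path.

How far the bonding has moved is a separate question, and it needs a definition: by bond order is meant the Wiberg bond order in the IAO basis, by charge the IAO charge, at B3LYP-D3(BJ)/def2-SVP. The calculation finds C6-N4 with a bond order of 0.42 at the transition state, and C6-N4 has covered 37% of the way to its product bond order. Around the ring, the saddle point has C6-C7 with a bond order of 1.04, C3-C7 with a bond order of 1.50 and C3-N4 with a bond order of 1.11. The path runs in one stage. Regarding the position of the saddle point along that path, the blind forecast that the transition state would be late does not hold: this is an early transition state.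

The energies remain, and their convention is stated once: the level is ωB97M-V/def2-TZVP//B3LYP-D3(BJ)/def2-SVP in the gas phase and the energies are given in electronic energy, unless something else is named; a barrier is counted from the minimum at the reactant end of the path. The two minima are separated by a 66.5 kcal/mol reaction energy in electronic energy between the minima at the two ends of the path at ωB97M-V/def2-TZVP//B3LYP-D3(BJ)/def2-SVP in the gas phase. The climb to the saddle point is a barrier in electronic energy above the minimum at the reactant end of the path at ωB97M-V/def2-TZVP//B3LYP-D3(BJ)/def2-SVP in the gas phase that comes to 86.8 kcal/mol. The blind forecast of 67.0 kcal/mol for the barrier in electronic energy above the minimum at the reactant end of the path at ωB97M-V/def2-TZVP//B3LYP-D3(BJ)/def2-SVP in the gas phase came out 19.8 kcal/mol too low.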